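How far along its path does the saddle point of this step lie, and does the step go with its class?

Let us begin at the reactant end of the path, before any bond has started to change, and take the step as drawn: `C[C@:3]1(C(F)F)[CH2:2][O:7][C:8]1=O>>C[C:3](C(F)F)=[CH2:2].O=[C:8]=[O:7]`. The step drawn here, read from left to right, is a loss of carbon dioxide from a beta-lactone ([2+2] cycloreversion to an alkene).

Look at the reactant alone, `C[C@:3]1(C(F)F)[CH2:2][O:7][C:8]1=O`. It holds a four-membered ring. Walk round that ring atom by atom: C3 is joined to C2, C2 is joined to O7, O7 is joined to C8, and C8 is joined back to C3. Outside the ring, C8 carries a doubly bonded oxygen, and with O7 that makes up the ester group of the ring.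

Now see what sits on each reacting atom. C3 bears a methyl group and a difluoromethyl group, and it has no hydrogen; its four bonds all go to carbon, and it is drawn as a stereocentre. The difluoromethyl carbon holds two fluorines and one hydrogen. C2 is a methylene carbon, with two hydrogens beside its two ring bonds. O7 has its two ring bonds and nothing else. C8 has no hydrogen.

Which bonds change? Two bonds of the ring break, C3-C8 and C2-O7, and these are opposite sides of the ring. The other two sides remain and change in order: C3-C2 rises to a double bond, and O7-C8 rises to a double bond. The ring atoms therefore part as two pairs, and one molecule becomes two.

One pair leaves as the alkene `C[C:3](C(F)F)=[CH2:2]`. C2 is now its methylene end. C3 keeps the methyl group and the difluoromethyl group, and the stereocentre drawn at C3 is gone. The other pair leaves as carbon dioxide, `O=[C:8]=[O:7]`. The doubly bonded oxygen on C8 stays on C8, and O7 is now the second oxygen on that same carbon. Every atom of the reactant reappears in these two products.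

At B3LYP-D3(BJ)/def2-SVP in the gas phase: electronic energies, counted from the minimum at the reactant end of the path; a bond's progress is the share made of its change in Wiberg bond order between the path's two ends. 39.8 kcal/mol is the barrier, -15.4 kcal/mol the reaction energy. The saddle point in numbers: C3-C8 1.84 Å (bond order 0.48) and C2-O7 2.07 Å (bond order 0.27). 59%: so far, on the mean, the two breaking bonds have come at the saddle point; over 142 steps of the class, computed alike, the median is 59%, and the middle eight tenths run from 57% to 60%: this step lies at that median. Up to a reaction energy of -14.7 kcal/mol, their median, these steps make up the more downhill half, with saddle points at a median of 59%; the other half at 59%: within a point of each other: in this class the two halves do not part; this step is of the more downhill half. Beside two other classes computed alike, from the most downhill on, each with its median reaction energy and the median of how far the bonds have come at its saddle points: 1,461 steps of the kind a 1,3-dipolar cycloaddition of a nitrile oxide to an alkene: -34.6 kcal/mol, 26%; this step's own class, 142 steps: -14.7 kcal/mol, 59%; 32 steps of the kind a [2+2] cycloreversion of a cyclobutanone to a ketene and an alkene: +22.7 kcal/mol, 52%. Over the steps of this step's class the bond in C3-C8's place is the further along at the saddle point in 0 of every 100, the one in C2-O7's place in 98; in 2 the two are level or no call can be made; in this step C2-O7 is the further along. Eight of ten or more of the steps of this step's class keep within 2 points of its median; allow for as much on a next step of the class. At the more reliable ωB97M-V/def2-TZVP the median reaction energy for the 1,3-dipolar cycloaddition of a nitrile oxide to an alkene would be about -45 kcal/mol in place of -34.6 kcal/mol.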